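As drawn, the reactant `C[c:5]1[n:6][cH:8][nH:3][cH:7]1` is a five-membered ring of two nitrogens and three carbons. C5 carries the methyl group and is bonded to N6 and to C7. C7 bears a hydrogen and is bonded to N3, the nitrogen that holds the N-H bond. C8, also with a hydrogen, stands between N3 and N6. In the product `[H]/[N:3]=[CH:8]/[N:6]1[C:5](C)=[CH:7]1` a three-membered ring of N6, C5 and C7 remains, with the methyl group still on C5, and N6 carries a side chain made of C8 and N3. Two bonds change as drawn: C7-N6 forms and C7-N3 breaks. The reacting atoms form a ring of four atoms at the transition state.

What would one expect from these structures alone? The forecaster reasoned that the reactant would give up the delocalization over its five ring atoms and that a small ring with a double bond inside it would be costly. It therefore expected the product to lie high above the reactant, and it expected a late transition state, with the ring contraction already advanced. The forecaster reasoned that the barrier should lie close to the reaction energy with a further penalty on top. On the sequence, the forecaster argued that C7 would have to come away from N3 and only then could be captured by N6. From this the forecaster inferred that the ring would open toward a stretched geometry and then collapse, so that the path would run in two stages across its single transition state.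

Following the path calls for two conventions. For the energies, the level is B3LYP-D3(BJ)/def2-SVP in the gas phase and the energies are given in electronic energy, unless something else is named; a barrier is counted from the minimum at the reactant end of the path. For the bonds, charges are IAO charges and bond orders are Wiberg bond orders in the IAO basis.

The place to look is C7 and its distances to the two nitrogens. The calculation gives a point in the opening part of the stretch: 25% into the stretch of the path in which the bonds change, the electronic energy at B3LYP-D3(BJ)/def2-SVP in the gas phase stands at 73.4 kcal/mol above the minimum at the reactant end of the path; C7-N6 is 2.30 Å long (bond order 0.13), C7-N3 is 2.10 Å long (0.74). The next thing to watch is how the bond orders at C7 are shared between N3 and N6 close to the top of the profile. There, 75% into that stretch the energy stands at 107.1 kcal/mol; C7-N6 is 2.04 Å long (bond order 0.66), C7-N3 is 2.70 Å long (0.14).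

Where does the transition state lie? In the calculation, the transition state lies at 77% of the stretch of the path in which the bonds change. On its position: the blind forecast that the transition state would be late holds: judged by how far the bond changes have come, the transition state is late.

Do the two bonds change together or one after the other? On the sequence: the forecast that C7-N3 would change before C7-N6 along the path holds: along the path C7-N6 lags behind C7-N3. On the form of the path: the forecast that the path would run in two stages does not hold: the path has a single stage.

How high is the top? The calculation gives a 107.2 kcal/mol barrier in electronic energy above the minimum at the reactant end of the path at B3LYP-D3(BJ)/def2-SVP in the gas phase. On the same geometries, the second level gives a 109.7 kcal/mol barrier in electronic energy above the minimum at the reactant end of the path at ωB97M-V/def2-TZVP//B3LYP-D3(BJ)/def2-SVP in the gas phase. On the height: the blind forecast of 85.0 kcal/mol for the barrier in electronic energy above the minimum at the reactant end of the path at B3LYP-D3(BJ)/def2-SVP in the gas phase came out 22.2 kcal/mol too low.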